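`C[SiH2:3][CH2:2]/[CH:1]=[CH:4]/c1ccc(F)cc1>>C[SiH2:3][C@H:4](c1ccc(F)cc1)[CH:1]=[CH2:2]`

`C[SiH2:3][CH2:2]/[CH:1]=[CH:4]/C1CCCC1>>C[SiH2:3][C@@H:4](C1CCCC1)[CH:1]=[CH2:2]`

Read from left to right, both reactions drawn here are of one class: each is a 1,3-silyl shift of an allylsilane.

The reacting framework is the same in both reactions. Si3 carries a methyl group and two hydrogens and is bonded to the methylene carbon C2; C2 is bonded to C1, and C1 is joined to C4 by a double bond. Si3 passes from one end of this three-carbon unit to the other: the Si3-C4 bond forms and the Si3-C2 bond breaks. In the same step, C2-C1 rises to a double bond and C1-C4 drops to a single bond. The one group that differs stands on C4, an atom that gains a bond to silicon. In the 4-fluorophenyl member, this group is a benzene ring with a fluorine opposite the ring carbon bonded to C4. In the cyclopentyl member, it is a saturated five-membered carbon ring attached through one ring carbon. Each product has a terminal vinyl group, made up of C1 and C2, on C4. This carbon is a stereocentre bearing four different substituents: hydrogen, the methylsilyl group, the vinyl group and the group that distinguishes the member.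

The zero of both barriers is the reactant at its lowest located minimum; no structure is optimised anew for either level: the geometries are those of B3LYP-D3(BJ)/def2-SVP; gaps of 1.0 kcal/mol or less are left uncalled; all barriers here are electronic energies in the gas phase.

The barriers at B3LYP-D3(BJ)/def2-SVP are 47.9 kcal/mol for the 4-fluorophenyl member and 49.9 kcal/mol for the cyclopentyl member; between the two lies a gap of 2.0 kcal/mol, the 4-fluorophenyl member being the lower.

At B3LYP-D3(BJ)/def2-TZVP, the 4-fluorophenyl member has a barrier of 46.6 kcal/mol and the cyclopentyl member one of 48.8 kcal/mol; between the two lies a gap of 2.2 kcal/mol, the 4-fluorophenyl member being the lower.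

The change from B3LYP-D3(BJ)/def2-SVP to B3LYP-D3(BJ)/def2-TZVP moves the 4-fluorophenyl member's barrier by -1.3 kcal/mol and the cyclopentyl member's by -1.1 kcal/mol; the gap between the two, counted as the cyclopentyl member's barrier less the 4-fluorophenyl member's, changes from +2.0 kcal/mol to +2.2 kcal/mol, by 0.2 kcal/mol.

Taking the counted pairs of the class together, 245 pairs of 186 reactions, by size, the median move is 1.3 kcal/mol for a barrier and 0.1 kcal/mol for a gap, and eight gaps of ten move by 0.4 kcal/mol or less; where the gap is called at B3LYP-D3(BJ)/def2-SVP, in 158 pairs, the order holds at B3LYP-D3(BJ)/def2-TZVP in 149, turns in none and is too close to call in 9; the count takes in this pair too.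

As for a further pair of this class, the gap at B3LYP-D3(BJ)/def2-SVP stands for the gap at B3LYP-D3(BJ)/def2-TZVP, give or take 0.4 kcal/mol in eight cases of ten; a single barrier is another matter: its median move, 1.3 kcal/mol, is at least twice the gap's, 0.1 kcal/mol; these numbers are on the change of level alone, not on how true either level is.

For this pair the gap's move is 0.2 kcal/mol: within the 0.4 kcal/mol that covers eight cases of ten; and the order stands: the lower barrier is the 4-fluorophenyl member's at B3LYP-D3(BJ)/def2-SVP and at B3LYP-D3(BJ)/def2-TZVP.

How often such an estimate holds was counted on some computed cases of the class; for further cases it may hold less often.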